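Start with the bonds that have to be made and broken, and read them by their atom labels from the reaction as drawn: `C[c:2]1[n:8][n:9][cH:4][n:10][n:3]1.CN(C)[CH:11]=[CH2:6]>>CN(C)[C@@H:11]1[C@H:4]2[N:9]=[N:8][C@:2](C)([N:3]=[N:10]2)[CH2:6]1`. The step drawn here, read from left to right, is a Diels-Alder reaction of an azine with an alkene.

What is the azine? It is `C[c:2]1[n:8][n:9][cH:4][n:10][n:3]1`, a tetrazine: a ring of six atoms that runs C2, N8, N9, C4, N10, N3 and back to C2. That makes four nitrogens and two carbons, and the two carbons stand opposite each other across the ring. C2 carries a methyl group and C4 carries a hydrogen. And the alkene? It is `[CH2:6]=[CH:11]N(C)C`. C11 carries a dimethylamino group and a hydrogen, and C6 is a methylene end.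

Which bonds must you make? Two carbon-carbon bonds form: C2-C6 joins the methylene end to the ring carbon with the methyl group, and C4-C11 joins the alkene carbon with the dimethylamino group to the ring carbon with the hydrogen. Which bonds must you break? As drawn, none breaks outright; what you have are changes of order. C6-C11 drops to a single bond. In the ring, C2-N3, C2-N8, N10-C4 and N9-C4 each drop to a single bond, while N3-N10 and N8-N9 each rise to a double bond.

What do you have at the end? You have `CN(C)[C@H:11]1[CH2:6][C@:2]2(C)[N:8]=[N:9][C@H:4]1[N:10]=[N:3]2`, a bicycle with C2 and C4 as its bridgeheads, linked by three bridges of two atoms each: N8-N9, N3-N10 and C6-C11. C2 now bears the methyl group, N3, N8 and C6; C4 bears its hydrogen, N9, N10 and C11.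

Both barriers are electronic energies in the gas phase, counted from the separated molecules, on geometries from B3LYP-D3(BJ)/def2-SVP. Between B3LYP-D3(BJ)/def2-SVP and ωB97M-V/def2-TZVP this step's barrier moves by +6.0 kcal/mol: from 4.1 kcal/mol to 10.1 kcal/mol. The 221 steps of its class computed alike show +4.2 kcal/mol in the median for that change, eight of ten between +3.2 kcal/mol and +6.0 kcal/mol: this step lies at the upper edge of that span. For a next step of this class computed alike: add the class's median to the barrier at B3LYP-D3(BJ)/def2-SVP and allow for 1.8 kcal/mol: so near the sum came to the barrier at ωB97M-V/def2-TZVP in eight of ten or more of these steps. This step's own sum, 8.3 kcal/mol, misses its barrier at ωB97M-V/def2-TZVP by 1.8 kcal/mol: within the allowance.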